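Look at the reaction in front of you: `[CH2:4]=[O+:9][O-:8].CO/[CH:7]=[CH:6]/C=O>>CO[C@H:7]1[CH2:4][O:9][O:8][C@@H:6]1C=O`. Which bonds have to be made here? Two of them: C4-C7 and O8-C6. Which bonds have to be broken? As drawn, none breaks outright. What you do see is that C4-O9 drops to a single bond, and C7-C6 drops to a single bond. The step drawn here, read from left to right, is a 1,3-dipolar cycloaddition of a carbonyl oxide to an alkene.

Now take the two molecules one at a time. What is the dipole? It is a chain of three atoms, C4, O9 and O8. C4 is a methylene end, carrying two hydrogens and a double bond to O9. O9 is the middle atom and carries the formal positive charge. O8 is the terminal oxygen, and it carries the formal negative charge.

And the alkene? Its two reacting carbons are C7 and C6, joined by the double bond. C7 bears a methoxy group, attached through the oxygen of that group, and one hydrogen. C6 bears a formyl group and one hydrogen. So each alkene carbon has exactly one substituent, and the carbonyl group of the formyl stands right next to C6.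

Which end of the dipole goes to which alkene carbon? The methylene carbon C4 bonds to C7, the carbon with the methoxy group. The terminal oxygen O8 bonds to C6, the carbon with the formyl group.

What comes out? The product has a saturated ring of five atoms, three carbons and two oxygens, and it carries no formal charges. Walk round it: from C7 to C4, on to O9, on to O8, on to C6, and back to C7. C4 now holds O9, C7 and its two hydrogens. O9 has two single bonds, and O8 has two single bonds. C7 keeps its methoxy group and its hydrogen, and C6 keeps its formyl group and its hydrogen. Both C7 and C6 are drawn with a defined configuration in the product.

The saddle point on this path has the exo shape, with formyl as the reference group, and it is s-cis at the carbonyl group on C6.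

At B3LYP-D3(BJ)/def2-SVP in the gas phase: electronic energies, counted from the complex of the two partners; a bond's progress is the share made of its change in Wiberg bond order between the path's two ends. The step has a barrier of 4.9 kcal/mol and a reaction energy of -43.6 kcal/mol. The saddle point has C4-C7 at 2.13 Å (bond order 0.36) and O8-C6 at 2.32 Å (bond order 0.23). On the mean the two forming bonds have come 29% of their way at the saddle point; the 105 steps of its class computed alike show a median of 21%, eight of ten between 18% and 28%: this step lies at the upper edge of that span, within a point of its end. Cut in two at their median reaction energy, -52.4 kcal/mol, these steps part so: the more downhill half has its saddle points at a median of 20%, the other half at 25%: in this class the bonds have come less far at the saddle points of the more downhill steps; this step is of the less downhill half. From class to class: of the 167 classes computed alike, the third whose median reaction energies are the most downhill (-107.9 kcal/mol to -35.0 kcal/mol) has its classes' saddle points at a median of 26%, the middle third 39%, the third at the uphill end (-7.8 kcal/mol to +38.4 kcal/mol) 51%; this step's class, at -52.4 kcal/mol, is of the first third; for related steps textbooks know this direction, the more downhill the earlier the saddle point, as the Hammond postulate. On a next step of this step's class allow for 7 points to either side of the class's median: eight of ten or more of its steps lie within that; less far the more downhill that next step is. For steps of this kind the more reliable ωB97M-V/def2-TZVP puts the reaction energy about 6 kcal/mol lower than B3LYP-D3(BJ)/def2-SVP does, which would make it about -50 kcal/mol for this step. At ωB97M-V/def2-TZVP the median reaction energy for this step's class would be about -58 kcal/mol in place of -52.4 kcal/mol.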